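Which bonds have to be made and which broken in `C[N+:8](=[CH2:4])[N-:5]C(=O)C(F)(F)F.C[C:1]#[C:6]CC#N>>C[N:8]1[CH2:4][C:6](CC#N)=[C:1](C)[N:5]1C(=O)C(F)(F)F`? As drawn, from left to right, this step is a 1,3-dipolar cycloaddition of an azomethine imine to an alkyne.

What stands on the left? The azomethine imine is a chain of three atoms: C4, N8 and N5. C4 is a methylene end, doubly bonded to N8. N8 bears a methyl group and the positive formal charge. N5 bears the negative formal charge and a trifluoroacetyl group, attached through the carbonyl carbon. The alkyne is a nitrile with a chain of five carbons, and its triple bond joins C1 and C6.

What sits at the alkyne's two reacting carbons? C1 bears a methyl group. C6 bears a cyanomethyl group, whose methylene carbon links C6 to the cyano group.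

What stands on the right? There is one neutral molecule, and it contains a ring of five atoms. Starting from N8, the ring runs through C4, C6, C1 and N5, and N5 closes it back onto N8.

Which bonds are new? Two bonds form. C4-C6 joins the methylene end of the azomethine imine to the alkyne carbon with the cyanomethyl group. N5-C1 joins the nitrogen with the trifluoroacetyl group to the alkyne carbon with the methyl group.

Which bonds are gone? The drawing marks none as broken outright. C4-N8 drops to a single bond. C6-C1, a triple bond on the left, stands as a double bond in the ring. Neither nitrogen bears a formal charge on the right.

Electronic energies in the gas phase are used throughout; the geometries come from B3LYP-D3(BJ)/def2-SVP and stay the same at both levels; by reaction energy is meant the difference between the separate, relaxed molecules of the two sides.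

This step's reaction energy reads -61.9 kcal/mol at B3LYP-D3(BJ)/def2-SVP and -52.5 kcal/mol at B3LYP-D3(BJ)/def2-TZVP, a shift of +9.4 kcal/mol.

Within the class, over 448 counted steps, shifts run from +8.2 kcal/mol to +10.2 kcal/mol in eight cases of ten, with a median of +9.2 kcal/mol; this step, one of those counted, lies inside that span.

On a further step of the class, add 9.2 kcal/mol to the value at B3LYP-D3(BJ)/def2-SVP, and the result estimates that step's reaction energy at B3LYP-D3(BJ)/def2-TZVP, give or take 1.0 kcal/mol, as far as that span reaches from the median; such a margin covers the move from one level to the other and says nothing of the error left at the second.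

For this step the rule yields -61.9 kcal/mol plus 9.2 kcal/mol, that is -52.7 kcal/mol; at B3LYP-D3(BJ)/def2-TZVP the calculation gives -52.5 kcal/mol, 0.2 kcal/mol away, inside the margin; if the 9.2 kcal/mol is left out, the gap comes to 9.4 kcal/mol.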